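Nitro member: `O=[N+]([O-])[C@H:9]([CH2:4][CH:6]=[CH2:2])[CH:5]=[CH2:1]>>O=[N+]([O-])/[CH:9]=[CH:5]\[CH2:1][CH2:2][CH:6]=[CH2:4]`. Propyl member: `CCC[C@@H:9]([CH2:4][CH:6]=[CH2:2])[CH:5]=[CH2:1]>>CCC/[CH:9]=[CH:5]\[CH2:1][CH2:2][CH:6]=[CH2:4]`.

One class holds both reactions shown: taken from left to right as drawn, either one is a Cope rearrangement.

Same in both members: the left-hand side is an open chain of six carbons, running C1, C5, C9, C4, C6, C2, with double bonds at its two ends, C5-C1 and C2-C6. The right-hand side is again an open chain of six carbons, now running C9, C5, C1, C2, C6, C4. New on the right: C2-C1 forms, joining the two ends of the left-hand chain, and C6-C4 and C9-C5 each rise to a double bond. Gone from the left: C4-C9 breaks, and C2-C6 and C5-C1 each drop to a single bond. The one changed group stands on C9: a nitro group in the nitro member, a propyl group in the propyl member. On the left-hand side, C9 is one end of the C4-C9 bond that breaks. On the right-hand side the group is still on C9, now one end of the C9-C5 double bond.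

Only the kind of energy changes; level and medium stay B3LYP-D3(BJ)/def2-SVP and the gas phase; for both members the reaction energy is taken between the reactant and the product, each at its lowest located minimum, right-hand side less left-hand side; which member has the lower, that is the more negative, reaction energy is said only for differences above 1.0 kcal/mol; the structures of reactants and products were optimised once, at B3LYP-D3(BJ)/def2-SVP, and their harmonic frequencies come from that level too; the conditions behind a free energy are an ideal gas at 1 atm for each molecule, and 298.15 K.

The reaction energies in electronic energy are 0.7 kcal/mol (the nitro member) and -1.3 kcal/mol (the propyl member), so that the propyl member lies 2.0 kcal/mol lower.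

In free energy the reaction energy of the nitro member is 1.3 kcal/mol and that of the propyl member -1.1 kcal/mol: the propyl member is lower in reaction energy by 2.4 kcal/mol.

The propyl member's reaction energy less the nitro member's equals the energy of an exchange on paper, in which the propyl member's reaction runs forwards and the nitro member's backwards.

Between electronic energy and free energy the shifts in reaction energy are +0.6 kcal/mol for the nitro member, +0.2 kcal/mol for the propyl member; the difference between the two changes by 0.4 kcal/mol, from -2.0 kcal/mol to -2.4 kcal/mol.

For 218 pairs from 172 reactions of the class, one reaction energy shifts by 0.6 kcal/mol and a pair's difference by 0.7 kcal/mol (median sizes); in eight pairs out of ten the difference changes by 1.1 kcal/mol at most; 157 pairs can be ranked in electronic energy, and in free energy the ranking is unchanged in 135, reversed in none and lost, as too close, in 22; this pair is part of that count.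

For a pair of the class that was not counted, the difference in free energy can be put equal to the one in electronic energy, a rule that is off by 1.1 kcal/mol or less eight times out of ten; the lower member stays the lower in 135 of 157 pairs that can be ranked; in this class one reaction energy alone shifts no more than a difference changes: 0.6 kcal/mol against 0.7 kcal/mol in the median; the 1.1 kcal/mol reflects how the differences scatter, not how accurate the harmonic treatment is.

The rule, applied to this pair, misses by 0.4 kcal/mol, within the 1.1 kcal/mol allowed; the ranking is the same both times: the propyl member lies lower in electronic energy and in free energy.

How often such an estimate holds was counted on some computed cases of the class; for further cases it may hold less often.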